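Look at this reaction with me, class: `CC(C)(C)O[C@@:4](Oc1ccccc1)([N@H+:10](Cc1ccc(C(=O)NO)cc1)Cc1nnnn1C(C)(C)C)[O-:5].[nH:3]1[c:8](cccc1)=[O:1]>>ONC(c1ccc(cc1)C[N:10]([C@@:4](OC(C)(C)C)(Oc1ccccc1)[OH:5])Cc1nnnn1C(C)(C)C)=O.c1cc[c:8]([n:3]c1)[OH:1]`. The forecaster thought that a reactant with separated charges would lie very high in energy. It reasoned that neutralising those charges would release a great deal of energy, even after paying for the change in the pyridone. The step is a proton relay via 2-pyridone which converts a zwitterionic tetrahedral adduct into the neutral form.

You can read the rest off the drawing. In the substrate, C4 bears O5, N10, a tert-butoxy group and a phenoxy group. N10 carries H10 and a positive charge, and O5 carries a negative charge. In the pyridone, H3 stands on the ring atom N3, and O1 is double-bonded to C8. Two bonds form, O5-H3 and H10-O1, and two break, N10-H10 and N3-H3.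

What would you make of those two protons? The forecaster reasoned that O5 would be an extremely strong base. It thought the three oxygens on C4 and the tetrazolylmethyl group on N10 would make N10 unusually acidic. The forecaster concluded that both proton transfers would be strongly downhill, and that the barrier would arise mainly from asynchrony and from reorganising the ring's electrons.

And how would the two protons share the work? The forecaster expected one concerted but asynchronous event, with H3 moving first. Negative charge on O1 should then draw H10 off N10. The forecaster pictured H10 in flight at the transition state, closer to N10 than to O1. It expected N10-H10 to be stretched and H10-O1 to be forming there. The forecaster guessed a figure for the barrier and a length for each of those two bonds.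

Now to the calculation. Both geometries and energies are those of OrbMol v2, which is a neural network potential. Energies are gas-phase electronic energy, counted from the reactant-side minimum, except where stated; at the start of the path the molecules lie together as a single complex.

How high is the climb? The calculation gives a 7.4 kcal/mol barrier. The blind guess of 3.0 kcal/mol for the barrier ended up 4.4 kcal/mol too low. For the whole step you have a -0.3 kcal/mol reaction energy between the path's two minima, with the products still together as one complex. At this level, and between those minima, the step is less downhill than the forecaster expected. The barrier is that of a single starting conformer.

Now look at the transition state itself, bond by bond. GFN2-xTB gave the Wiberg bond orders.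

Take H3, between N3 and O5. The reactant has N3-H3 at 1.04 Å in the path's first minimum, and the saddle point has N3-H3 of length 1.30 Å at the transition state. That same saddle point holds O5-H3 measuring 1.19 Å in the transition state, and the product has O5-H3 of length 1.00 Å in the path's last minimum. What do the bond orders say here? The transition state carries an N3-H3 bond order of 0.41 in the transition state and an O5-H3 bond order of 0.46. At C4 and in the ring, the computed structure has a C4-O5 bond order of 1.14 and an O1-C8 bond order of 1.32.

Now H10, between N10 and O1. You find an N10-H10 bond order of 0.51 and an H10-O1 bond order of 0.37. On the nitrogen side, the reactant has N10-H10 at 1.05 Å at the path's start, and the saddle point has N10-H10 of length 1.22 Å in the transition state. The guess of 1.17 Å for N10-H10 lay 0.05 Å too short. On the oxygen side, the product has H10-O1 measuring 1.00 Å in the path's last minimum, and the saddle point has H10-O1 measuring 1.28 Å at the transition state. The forecast of 1.40 Å for H10-O1 ended up 0.12 Å too long. The potential approximates ωB97M-V in def2-TZVPD. The energy of the saddle point was lowered by three tenths of a kcal/mol, to match DFT on similar steps.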